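In `C[CH2:6][CH:5](N)[C:1](C)(C)[C:8](=O)O>>C[C:1](C)=[CH:5]N.C[CH2:6][C:8](=O)O`, C6-C8 forms. In the same step C1-C8 breaks, and C5-C6 breaks. This step is classed by the bonds that change in it: a carbon-carbon bond forms, two carbon-carbon bonds break and a carbon-carbon single bond becomes a double bond; the other members are steps that start from one molecule, taken from two public data sets and computed anew, that share this pattern. The sorting looks at the changing bonds and at which of them share an atom, at nothing beyond in the molecule; the members hold up to 10 non-hydrogen atoms.

The reactant, `C[CH2:6][CH:5](N)[C:1](C)(C)[C:8](=O)O`, is an open-chain carboxylic acid that also carries an amino group, and its seven carbons are all in one molecule. The carboxyl carbon is C8, which bears a doubly bonded oxygen and a hydroxyl group. Its carbon neighbour is C1, a quaternary centre: C1 holds two methyl groups and is also bonded to C5. C5 bears one hydrogen and the amino group, and its further carbon neighbour is C6. C6 is a methylene carbon with two hydrogens and a methyl group. The four labelled carbons therefore lie in a row, C8, C1, C5 and C6, and the two atoms C1 and C5 separate C8 from C6 in the reactant. At the saddle point, the reacting atoms C1, C5, C6 and C8 form a ring of four atoms. The seven carbons divide into two molecules, one with four carbons and one with three. In the enamine `C[C:1](C)=[CH:5]N`, C1-C5 rises to a double bond; C1 now bears two methyl groups, and C5 bears one hydrogen and the amino group. In propanoic acid, `C[CH2:6][C:8](=O)O`, the new C6-C8 bond links the carboxyl carbon to the methylene carbon. All three species are drawn neutral, with no formal charge on any atom.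

In this class one molecule passes through the saddle point; level, geometries and harmonic frequencies: B3LYP-D3(BJ)/def2-SVP, gas phase; both barriers count from the minimum at the reactant end of the path. At absolute zero the vibrations still hold energy, the zero-point energy; its change up to the saddle point corrects the electronic barrier. In electronic energy the barrier is 82.2 kcal/mol, with zero-point energy 79.1 kcal/mol: this step's correction comes to -3.1 kcal/mol. 406 steps counted for the class: a median correction of -2.8 kcal/mol, four in five between -3.8 kcal/mol and -2.0 kcal/mol; this step's correction lies inside that range. To estimate a further step of this class, take 2.8 kcal/mol off its electronic barrier and expect to be within 1.0 kcal/mol, as for at least four in five counted steps. Applied here the rule yields 79.4 kcal/mol, the calculation 79.1 kcal/mol; that leaves 0.3 kcal/mol, which is inside the margin.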